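Student: How does ethane hand two hydrogens to this ketenimine, and how high is the climb?

Start with what the drawings show. The one partner is `[CH3:9][CH3:2]`, two carbons, C9 and C2, that carry nothing but hydrogens. The other is `CC=[C:4]=[NH:1]`. Its carbon C4 is doubly bonded on one side to N1, which bears one hydrogen, and on the other side to a carbon that bears a methyl group. The products are `[CH2:9]=[CH2:2]` and `C/C=[CH:4]/[NH2:1]`. Reading one side against the other gives the list of changes. C2-H2 breaks and C9-H9 breaks. C4-H2 forms and N1-H9 forms. C2-C9 rises to a double bond, and N1-C4 drops to a single bond. The reacting atoms N1, C4, H2, C2, C9 and H9 close a ring of six atoms at the transition state.

What would one say from the structures alone? A forecaster reasoned that ethane should be a poor giver of hydrogen, since its bonds to hydrogen are strong and nothing next to them helps. It reasoned that the new double bond in ethene would pay back only part of that cost, so the barrier should be high. The forecaster thought that the reaction energy would lie close to zero, so the transition state should sit midway along the path. On timing, the forecaster argued that C4 would be the site that is easier to reach and the hungrier for electrons. It expected N1 to take up its hydrogen readily only once C4 had begun to change, so C4-H2 should form a little before N1-H9. The forecaster pictured all of this in a single stage, and it expected no resting place on the way.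

Now walk the path. Two conventions stand at the start: what follows is electronic energy at B3LYP-D3(BJ)/def2-SVP in the gas phase wherever nothing else is named, with each barrier counted from the complex of the two partners, and bond orders are Wiberg bond orders in the IAO basis.

Look at the four bonds to H2 and H9 on the way up, with the two hydrogens still attached to their ethane carbons: at 26% of the stretch of the path in which the bonds change the electronic energy at B3LYP-D3(BJ)/def2-SVP in the gas phase is 30.7 kcal/mol above the complex of the two partners, with C4-H2 at 1.67 Å (bond order 0.12), N1-H9 at 1.66 Å (0.11), C2-H2 at 1.12 Å (0.84), C9-H9 at 1.10 Å (0.84).

At the top of the climb the calculation finds a barrier of 47.6 kcal/mol in electronic energy above the complex of the two partners at B3LYP-D3(BJ)/def2-SVP in the gas phase. Single-point energies on the same geometries give a barrier of 55.2 kcal/mol in electronic energy above the complex of the two partners at ωB97M-V/def2-TZVP//B3LYP-D3(BJ)/def2-SVP in the gas phase. On the height, the blind forecast of 45.0 kcal/mol for the barrier in electronic energy above the complex of the two partners at B3LYP-D3(BJ)/def2-SVP in the gas phase was 2.6 kcal/mol too low.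

Where along the stretch does that top lie? The transition state comes at 49% of the stretch of the path in which the bonds change. The blind forecast that the transition state would be central holds: judged by how far the bond changes have come, the transition state is central.

Next, the two bonds that ethane gives up: along the path C2-H2 and C9-H9 change together. For the two new bonds on the ketenimine side, the blind forecast that C4-H2 would change before N1-H9 along the path stays open: the calculation does not settle it. As to the course of the whole path, the forecast that the path would run in one stage holds: along the path the bonds change in one stage.

Finally, look at the same four bonds near the product end, where the former H2 sits on C4 and the former H9 on N1: at 98% of the stretch of the path in which the bonds change the electronic energy at B3LYP-D3(BJ)/def2-SVP in the gas phase is 18.4 kcal/mol above the complex of the two partners, with C4-H2 at 1.09 Å (bond order 0.87), N1-H9 at 1.02 Å (0.87), C2-H2 at 1.79 Å (0.06), C9-H9 at 1.96 Å (0.05).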